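The drawn structures set a formamide, `N[CH:4]=[O:6]`, beside a three-membered ring of two carbons and one nitrogen, `C[CH:3]1N[C:9]1(C)[OH:8]`. In the formamide, C4 carries an amino group and one hydrogen and is doubly bonded to O6. In the ring, C3 carries a methyl group and one hydrogen. C9 carries a methyl group and the hydroxyl group made of O8 and H8. Both ring carbons are bonded to the ring nitrogen.

The single product is `C[CH:3](N[C:9](C)=[O:8])[CH:4](N)[OH:6]`. Setting it beside the reactants gives the list of changes. C4-C3 forms and O6-H8 forms, while C3-C9 breaks and O8-H8 breaks. C9-O8 rises to a double bond, and C4-O6 drops to a single bond. The nitrogen keeps both of its carbon neighbours, so in the product it joins C3 to an acetyl carbon, and C4 bears an amino and a hydroxyl group. The six reacting atoms, H8, O8, C9, C3, C4 and O6, form a ring of six at the transition state.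

What would one expect from the structures alone? The forecaster reasoned that opening of the small ring and the developing amide at C9 should both favour early cleavage of the ring carbon-carbon bond, so that this bond should be strongly stretched at the saddle point. The forecaster thought that the proton would move late, once O8 had taken on carbonyl character and O6 had become basic enough to accept it. It reasoned that the oxygen-hydrogen bond should therefore be only partly stretched and that the carbon-carbon bond would be the further along of the two. On the energy, the forecaster argued that four bond changes in one transition state would be costly, and that a ring carbon should be only a weak nucleophile toward the carbonyl carbon. The forecaster expected a product well below the reactants, but it thought that paying for a broken carbon-carbon bond would keep the barrier high.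

Now the geometry. For the four bonds that form or break, the calculation gives lengths of 2.31 Å for C4-C3 and 1.09 Å for O6-H8 and 1.89 Å for C3-C9 and 1.35 Å for O8-H8 at the transition state. On the ring bond: the forecast of 2.15 Å for C3-C9 was 0.26 Å too long. On the hydroxyl bond: the forecast of 1.25 Å for O8-H8 was 0.10 Å too short, which counts as a hit.

Distances of different kinds of bond are awkward to set against each other, and bond orders serve here; by bond order is meant the Wiberg bond order in the IAO basis, by charge the IAO charge, at B3LYP-D3(BJ)/def2-SVP on the data set's geometries. On the two breaking bonds, the bond order of C3-C9 at the transition state, 0.44, is larger than that of O8-H8, 0.30. Counted as shares of each bond's own change, C3-C9 stands at 54% of its change in bond order at the transition state, and O8-H8 stands at 66% of its change in bond order. On these two bonds: the blind forecast that C3-C9 would be further along than O8-H8 at the transition state is one that the numbers lean against: they put O8-H8 ahead, though not by enough on every measure for a firm call. The two bonds to H8 can be compared directly: at the transition state, O6-H8 and O8-H8 are about equally far along. For the new carbon-carbon bond, C4-C3 stands at 37% of its change in bond order at the transition state, and at the transition state, O6-H8 is further along than C4-C3. Over all four, the four forming and breaking bonds have made 56% of their change in bond order on average at the transition state, and the transition state is central. The two carbon-oxygen bonds stand between single and double, the calculation giving a bond order of 1.38 for C9-O8 at the transition state and a bond order of 1.24 for C4-O6.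

How is charge spread over the two carbons that part? The calculation gives C3 with a charge of -0.12 e and C9 with a charge of 0.41 e.

There remains the question of height. In what comes next, energies are given in electronic energy at B3LYP-D3/TZVP in the gas phase, unless something else is named, and a barrier is counted from the separate reactants, each as the data set optimised it on its own. The RGD1 data set reports no path followed from this saddle point at a DFT level; it assigned the saddle point to this reaction with a trained classifier; the energies, at B3LYP-D3/TZVP, are the set's own, and the bond orders and charges are ours, at B3LYP-D3(BJ)/def2-SVP on the set's geometries. The calculation gives a 37.7 kcal/mol barrier in electronic energy at B3LYP-D3/TZVP in the gas phase (above the separate reactants, each as the data set optimised it on its own). On this quantity: the blind forecast of 38.0 kcal/mol for the barrier in electronic energy at B3LYP-D3/TZVP in the gas phase (above the separate reactants, each as the data set optimised it on its own) was 0.3 kcal/mol too high, which counts as a hit. For the two sides, the calculation gives a reaction energy of -36.1 kcal/mol in electronic energy at B3LYP-D3/TZVP in the gas phase (between the molecules of the two sides, each as the data set optimised it on its own). The way back has a reverse barrier in electronic energy at B3LYP-D3/TZVP in the gas phase (above the product as the data set optimised it on its own) that comes to 73.8 kcal/mol.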